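Notes to self, hydroxyl shift. Start at the reactant end, with every bond still as drawn: `C[C:7](C)([OH:1])/[C:2](N)=[CH:4]/N`. C7 is the carbon with two methyl groups, and it carries the hydroxyl oxygen O1. C7 is bonded to C2, which bears an amino group and is double bonded to C4. C4 has one hydrogen and the other amino group. The product is `C[C:7](C)=[C:2](N)[CH:4](N)[OH:1]`, where O1 sits on C4 and the double bond lies between C7 and C2.

Bookkeeping, read straight off the two drawings. C7-O1 breaks. C4-O1 forms. C2-C4 drops to a single bond. C7-C2 rises to a double bond. The hydroxyl group moves as a unit from one end of the three-carbon chain to the other, keeping its own hydrogen. The reacting atoms O1, C7, C2 and C4 form a ring of four atoms at the transition state.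

Questions to carry along the path. Where is O1 with respect to C7 and C4 at each stop? Does the old carbon-oxygen bond go while the new one comes in, or does one of them run on its own schedule? Where in the stretch of bond changes does the top of the hill sit? How high is it?

Conventions, so that I do not mix them up later: the bond orders are of Wiberg's kind, in the IAO basis. For the energies, the level is B3LYP-D3(BJ)/def2-SVP in the gas phase and the energies are given in electronic energy, unless something else is named; a barrier is counted from the minimum at the reactant end of the path.

First stop, on the reactant side of the stretch. The things to look at are the two distances from O1, one to C7 and one to C4, and the bond order that goes with each. In the calculation, at 26% of the stretch of the path in which the bonds change the electronic energy at B3LYP-D3(BJ)/def2-SVP in the gas phase is 47.9 kcal/mol above the minimum at the reactant end of the path, with C4-O1 at 2.46 Å (bond order 0.11), C7-O1 at 2.03 Å (0.52).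

Next thing to settle is the location of the saddle point, and the computed path says that the transition state lies at 44% of the stretch of the path in which the bonds change. Its character is also worth writing down: judged by how far the bond changes have come, the transition state is central.

Now the height, which is the number I will want when I come back to these notes. The top of the path corresponds to a barrier in electronic energy above the minimum at the reactant end of the path at B3LYP-D3(BJ)/def2-SVP in the gas phase that comes to 55.1 kcal/mol. A single-point refinement on the same geometry yields a barrier in electronic energy above the minimum at the reactant end of the path at ωB97M-V/def2-TZVP//B3LYP-D3(BJ)/def2-SVP in the gas phase that comes to 54.6 kcal/mol.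

The sequence question comes next, and it concerns only the two bonds to O1. On this the calculation is clear: along the path C4-O1 lags behind C7-O1. For the overall form of the profile, along the path the bonds change in one stage.

Last stop, at the product end of the stretch. Look again at the same two distances from O1 and at their bond orders, and note the energy that remains there. On the computed path, at 99% of the stretch of the path in which the bonds change the electronic energy at B3LYP-D3(BJ)/def2-SVP in the gas phase is 18.6 kcal/mol above the minimum at the reactant end of the path, with C4-O1 at 1.54 Å (bond order 0.83), C7-O1 at 2.69 Å (0.02).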